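Let us begin with what stands on the board. On the left we draw a sulfide, `C[S:4]Cc1cccc(Cl)c1`: sulfur S4 carries a methyl group and a methylene group, and that methylene leads to a benzene ring with a chlorine in the meta position. Beside it we draw `COC(=O)[CH2:2][Cl:8]`, where carbon C2 is a methylene group bearing both chlorine Cl8 and the ester group. With the labels in place, we write the whole step as `C[S:4]Cc1cccc(Cl)c1.COC(=O)[CH2:2][Cl:8]>>COC(=O)[CH2:2][S@@+:4](C)Cc1cccc(Cl)c1.[Cl-:8]`. Two bonds change here: S4-C2 forms, and C2-Cl8 breaks. The left side holds two neutral molecules, while the right side holds a cation with its positive charge on S4 and a free chloride anion. The chlorine on the ring stays where it is.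

As drawn, from left to right, this step is a bimolecular alkylation of a sulfide by an alkyl halide to a sulfonium salt.

Let us now follow the forecaster, who had only these structures to go on. The forecaster judged the sulfide a moderately good nucleophile. The forecaster reasoned that the ester group should help the attack at C2. A barrier below that of a generic alkyl chloride would be expected on those grounds. The forecaster also argued that a neutral nucleophile would have to create a full charge pair, and it concluded that the barrier should still cost real energy. For the overall change, the forecaster thought that creating ions from neutral molecules should cost energy. It reasoned that trading a strong carbon-chlorine bond for a weaker sulfur-carbon bond should cost more. The forecaster expected the three alkyl groups on sulfur and the continuum around chloride to recover part of that. The forecaster concluded that the products should lie above the reactants.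

Now we need energies. What follows is electronic energy at ωB97M-V/def2-TZVP on geometries from B3LYP-D3(BJ)/ma-def2-SVP (with p functions on hydrogen) in a conductor-like polarizable continuum model of acetonitrile wherever nothing else is named, with each barrier counted from the separated molecules; the geometries were optimised in that medium too. For the saddle point, the calculation gives a 19.7 kcal/mol barrier in electronic energy above the separated molecules at ωB97M-V/def2-TZVP//B3LYP-D3(BJ)/ma-def2-SVP (with p functions on hydrogen) in a conductor-like polarizable continuum model of acetonitrile. The blind forecast of 20.0 kcal/mol for the barrier in electronic energy above the separated molecules at ωB97M-V/def2-TZVP//B3LYP-D3(BJ)/ma-def2-SVP (with p functions on hydrogen) in a conductor-like polarizable continuum model of acetonitrile was 0.3 kcal/mol too high, which counts as a hit.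

We keep this saddle point and walk through the other kinds of energy. First on the board comes a 20.0 kcal/mol barrier in electronic energy with zero-point energy above the separated molecules at ωB97M-V/def2-TZVP//B3LYP-D3(BJ)/ma-def2-SVP (with p functions on hydrogen) in a conductor-like polarizable continuum model of acetonitrile. Next we write a 20.3 kcal/mol barrier in enthalpy above the separated molecules at ωB97M-V/def2-TZVP//B3LYP-D3(BJ)/ma-def2-SVP (with p functions on hydrogen) in a conductor-like polarizable continuum model of acetonitrile.

The free energy of activation is the free energy of the saddle point minus that of the separated reactants, the quantity that enters the rate constant of the step. Here we have a 31.8 kcal/mol barrier in free energy (harmonic, 1 atm) above the separated molecules at ωB97M-V/def2-TZVP//B3LYP-D3(BJ)/ma-def2-SVP (with p functions on hydrogen) in a conductor-like polarizable continuum model of acetonitrile. Treating the low modes differently, we write a 33.3 kcal/mol barrier in free energy (low modes after Grimme, 1 atm) above the separated molecules at ωB97M-V/def2-TZVP//B3LYP-D3(BJ)/ma-def2-SVP (with p functions on hydrogen) in a conductor-like polarizable continuum model of acetonitrile. The other standard state gives a 29.9 kcal/mol barrier in free energy (harmonic, 1 M) above the separated molecules at ωB97M-V/def2-TZVP//B3LYP-D3(BJ)/ma-def2-SVP (with p functions on hydrogen) in a conductor-like polarizable continuum model of acetonitrile. With both choices made, we reach a 31.4 kcal/mol barrier in free energy (low modes after Grimme, 1 M) above the separated molecules at ωB97M-V/def2-TZVP//B3LYP-D3(BJ)/ma-def2-SVP (with p functions on hydrogen) in a conductor-like polarizable continuum model of acetonitrile.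

Let us now turn to the level of theory. Keeping the structures of the saddle point and of the minima on both sides as B3LYP-D3(BJ)/ma-def2-SVP (with p functions on hydrogen) gave them, the barrier in electronic energy above the separated molecules in a conductor-like polarizable continuum model of acetonitrile is 9.9 kcal/mol at B3LYP-D3(BJ)/ma-def2-SVP (with p functions on hydrogen), 11.8 kcal/mol at B3LYP-D3(BJ)/def2-TZVP, 20.0 kcal/mol at M06-2X/def2-TZVP, 20.5 kcal/mol at ωB97X-D/def2-TZVP and 19.7 kcal/mol at ωB97M-V/def2-TZVP.

Where does the step lead? We find a 0.3 kcal/mol reaction energy in electronic energy between the minima at the two ends of the path at ωB97M-V/def2-TZVP//B3LYP-D3(BJ)/ma-def2-SVP (with p functions on hydrogen) in a conductor-like polarizable continuum model of acetonitrile. We also have a -4.1 kcal/mol reaction energy in electronic energy between the minima at the two ends of the path at B3LYP-D3(BJ)/ma-def2-SVP (with p functions on hydrogen) in a conductor-like polarizable continuum model of acetonitrile. The calculation adds a 0.7 kcal/mol reaction energy in electronic energy between the separate, relaxed molecules of the two sides at ωB97M-V/def2-TZVP//B3LYP-D3(BJ)/ma-def2-SVP (with p functions on hydrogen) in a conductor-like polarizable continuum model of acetonitrile. The blind forecast of 5.0 kcal/mol for the reaction energy in electronic energy between the separate, relaxed molecules of the two sides at ωB97M-V/def2-TZVP//B3LYP-D3(BJ)/ma-def2-SVP (with p functions on hydrogen) in a conductor-like polarizable continuum model of acetonitrile was 4.3 kcal/mol too high.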